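Here is the step as drawn: `CC(=O)[C:6]([CH:7]=[CH2:9])=[CH2:1].COC(=O)C[CH:3]=[O:8]>>COC(=O)C[C@@H:3]1[CH2:9][CH:7]=[C:6](C(C)=O)[CH2:1][O:8]1`. C6 carries an acetyl group and is bonded to two carbons: the methylene end C1 and C7, which is double-bonded to C9. On the other partner, C3 is an aldehyde carbon, double-bonded to O8, and its neighbour is a methylene carrying the methyl ester group. Two bonds form, C9-C3 and C1-O8, and a six-membered ring closes through C3, C9, C7, C6, C1 and O8. C7-C6 rises to a double bond. C9-C7 drops to a single bond, C6-C1 drops to a single bond, and C3-O8 drops to a single bond. The acetyl group stays on C6 in the product.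

As drawn, from left to right, this step is a hetero-Diels-Alder reaction of a diene with a heterodienophile.

The saddle point and the minima on both sides were optimised at B3LYP-D3(BJ)/def2-SVP, and every other level here is a single point on those structures. At the saddle point the reacting atoms form a ring of six atoms, and the shape is exo. How high is the barrier on these structures, and how far does that figure differ from level to level?

Energies are given in electronic energy at B3LYP-D3(BJ)/def2-SVP in the gas phase and a barrier is counted from the separated molecules, unless something else is named. The calculation gives a barrier of 11.7 kcal/mol at B3LYP-D3(BJ)/def2-SVP in the gas phase, in electronic energy, above the separated molecules.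

The first single point gives a barrier of 19.6 kcal/mol at B3LYP/6-31G(d)//B3LYP-D3(BJ)/def2-SVP in the gas phase, in electronic energy, above the separated molecules. The second returns a barrier of 11.2 kcal/mol at B3LYP-D3(BJ)/6-31G(d)//B3LYP-D3(BJ)/def2-SVP in the gas phase, in electronic energy, above the separated molecules. From the third comes a barrier of 16.4 kcal/mol at B3LYP-D3(BJ)/def2-TZVP//B3LYP-D3(BJ)/def2-SVP in the gas phase, in electronic energy, above the separated molecules. The fourth yields a barrier of 14.4 kcal/mol at M06-2X/6-31G(d)//B3LYP-D3(BJ)/def2-SVP in the gas phase, in electronic energy, above the separated molecules. The fifth gives a barrier of 18.4 kcal/mol at ωB97M-V/def2-TZVP//B3LYP-D3(BJ)/def2-SVP in the gas phase, in electronic energy, above the separated molecules.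

What about the far end of the path, the product against the starting molecules? The optimised structures have a -34.5 kcal/mol reaction energy at B3LYP-D3(BJ)/def2-SVP in the gas phase, in electronic energy, between the separate, relaxed molecules of the two sides. The first single point gives a -28.5 kcal/mol reaction energy at B3LYP/6-31G(d)//B3LYP-D3(BJ)/def2-SVP in the gas phase, in electronic energy, between the separate, relaxed molecules of the two sides. The second returns a -34.4 kcal/mol reaction energy at B3LYP-D3(BJ)/6-31G(d)//B3LYP-D3(BJ)/def2-SVP in the gas phase, in electronic energy, between the separate, relaxed molecules of the two sides. From the third comes a -27.9 kcal/mol reaction energy at B3LYP-D3(BJ)/def2-TZVP//B3LYP-D3(BJ)/def2-SVP in the gas phase, in electronic energy, between the separate, relaxed molecules of the two sides. The fourth yields a -40.8 kcal/mol reaction energy at M06-2X/6-31G(d)//B3LYP-D3(BJ)/def2-SVP in the gas phase, in electronic energy, between the separate, relaxed molecules of the two sides. The fifth gives a -34.9 kcal/mol reaction energy at ωB97M-V/def2-TZVP//B3LYP-D3(BJ)/def2-SVP in the gas phase, in electronic energy, between the separate, relaxed molecules of the two sides.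

How far does each barrier stand from the figure at the geometry's own level? Taking the single points in the same sequence, set against B3LYP-D3(BJ)/def2-SVP, B3LYP/6-31G(d)//B3LYP-D3(BJ)/def2-SVP raises the barrier, counted from the separated molecules, by 7.9 kcal/mol; both barriers are in electronic energy in the gas phase. For the second, set against B3LYP-D3(BJ)/def2-SVP, B3LYP-D3(BJ)/6-31G(d)//B3LYP-D3(BJ)/def2-SVP moves the barrier, counted from the separated molecules, by 0.5 kcal/mol: the two values count as about the same; both barriers are in electronic energy in the gas phase. For the third, set against B3LYP-D3(BJ)/def2-SVP, B3LYP-D3(BJ)/def2-TZVP//B3LYP-D3(BJ)/def2-SVP raises the barrier, counted from the separated molecules, by 4.7 kcal/mol; both barriers are in electronic energy in the gas phase. For the fourth, set against B3LYP-D3(BJ)/def2-SVP, M06-2X/6-31G(d)//B3LYP-D3(BJ)/def2-SVP raises the barrier, counted from the separated molecules, by 2.7 kcal/mol; both barriers are in electronic energy in the gas phase. For the fifth, set against B3LYP-D3(BJ)/def2-SVP, ωB97M-V/def2-TZVP//B3LYP-D3(BJ)/def2-SVP raises the barrier, counted from the separated molecules, by 6.7 kcal/mol; both barriers are in electronic energy in the gas phase.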